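`C[C:2]1(C)[N:8]=[N:6][C:1]2(CCCCC2)[S:5]1`

Two methyl groups sit on C2, and C1 is a member of a cyclohexane ring, in the step drawn as `C[C:2]1(C)[N:8]=[N:6][C:1]2(CCCCC2)[S:5]1>>C[C:2](C)=[S+:5][C-:1]1CCCCC1.[N:8]#[N:6]`. The step drawn here, read from left to right, is a loss of dinitrogen from a 2,5-dihydro-1,3,4-thiadiazole to a reactive thiocarbonyl ylide, which goes on to a thiirane in the Barton-Kellogg olefination. The reactant holds a five-membered ring with one sulfur and two nitrogen atoms, and a six-membered carbocycle shares one carbon with it. Within the heterocycle, C2 is joined to N8 and S5, C1 is joined to N6 and S5, and N8 is double-bonded to N6. No atom of the reactant carries a formal charge. Two bonds break: C2-N8 and N6-C1. The atoms N8 and N6 stand on the product side as a separate molecule, dinitrogen, and N8-N6 rises to a triple bond. The other product is the thiocarbonyl ylide, an open chain of C2, S5 and C1. In it, C2-S5 rises to a double bond. The product side holds no bond between atoms that were unbonded in the reactant. The ylide is drawn with a formal positive charge on S5 and a formal negative charge on C1. Each of these two carbons now has three neighbours: C2 has S5 and two methyl carbons, and C1 has S5 and two ring carbons. By reaction energy is meant the difference between the separate, relaxed molecules of the two sides; the comparison is of electronic energies in the gas phase; the two levels differ in how the energy is computed, not in the structures: the geometries are those of B3LYP-D3(BJ)/def2-SVP. At B3LYP-D3(BJ)/def2-SVP this step's reaction energy is 20.8 kcal/mol; at B3LYP-D3(BJ)/def2-TZVP it is 10.4 kcal/mol: a shift of -10.4 kcal/mol. For this class (31 counted steps), shifts run from -10.9 kcal/mol to -8.9 kcal/mol in eight cases of ten, with a median of -9.8 kcal/mol; among those counted, this step lies inside that span. For a further step in this class, the reaction energy at B3LYP-D3(BJ)/def2-TZVP is estimated as the one at B3LYP-D3(BJ)/def2-SVP less 9.8 kcal/mol, usually to within 1.1 kcal/mol (how far that span reaches from its median); the margin is on the shift between the two levels alone, not on how accurate either level is. For this step the rule yields 20.8 kcal/mol less 9.8 kcal/mol, that is 11.0 kcal/mol, where B3LYP-D3(BJ)/def2-TZVP gives 10.4 kcal/mol, 0.6 kcal/mol away, inside the margin.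

How often such an estimate holds was counted on some computed cases of the class; for further cases it may hold less often.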